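What sits on and next to the reacting atoms of `C[C@@H:8]1[N:1]=[N:6][CH2:9][CH:5]=[C:4]1Cl`? C8 carries a methyl group and a hydrogen, and it is a stereocentre. Its neighbour C4 carries the chlorine. C9 is a methylene group, and its neighbour C5 bears one hydrogen. N1 and N6 carry no substituent: they are joined to each other by a double bond, with N1 bound to C8 and N6 bound to C9.

What ring do these atoms make? Going round from C8 through N1, N6, C9, C5 and C4 and back to C8 gives a six-membered ring with two double bonds in it, one between the two nitrogens and one between C4 and C5. C8 and C9 stand between these two double bonds, each bound to one nitrogen and one alkene carbon.

What does the reaction make of this ring? The step as drawn is `C[C@@H:8]1[N:1]=[N:6][CH2:9][CH:5]=[C:4]1Cl>>C/[CH:8]=[C:4](\Cl)[CH:5]=[CH2:9].[N:1]#[N:6]`. The ring is gone on the right-hand side: dinitrogen leaves, and an open chain of four carbons remains, running C8, C4, C5, C9. The methyl group stands on C8 at one end of the chain, the chlorine stands on the inner carbon C4, and C9 keeps its two hydrogens at the other end. The stereocentre is gone as well.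

Which bonds have to change? C8-N1 breaks and C9-N6 breaks, so both links from the nitrogens to the carbon frame are lost. C8-C4 rises to a double bond and C5-C9 rises to a double bond, while C4-C5 drops to a single bond. N6-N1 rises to a triple bond. All of this belongs to one reaction step, with one saddle point between the ring and the two products.

How high is that saddle point?

Energies are electronic, at B3LYP-D3(BJ)/def2-SVP; the barrier is counted from the minimum at the reactant end of the path; each number in a solvent rests on single points at the gas-phase geometries and is set against the gas phase; 0.5 kcal/mol or less counts as about the same. The calculation finds a barrier of 8.2 kcal/mol in the gas phase for this loss of dinitrogen.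

In acetonitrile the conductor-like model raises the barrier by 1.5 kcal/mol and SMD raises it by 2.1 kcal/mol. In toluene the conductor-like model raises the barrier by 0.8 kcal/mol and SMD raises it by 1.1 kcal/mol. Of the two solvents in the conductor-like model, acetonitrile gives the higher barrier, by 0.7 kcal/mol.

Charges are IAO charges. The labelled atoms are, as drawn, the ring atoms C8, N1, N6, C9, C5 and C4, and the bonds that change at them are C8-N1, C9-N6, C8-C4, C5-C9, N6-N1 and C4-C5. At the transition state the labelled atoms bear about as much charge, signs aside, as at the reactant end of the path. Of every 100 steps computed alike whose labelled atoms bear about as much charge, signs aside, at the transition state, acetonitrile in the conductor-like model lowers the barrier in 54, leaves it about the same in 33 and raises it in 13: this step is one of the 13 with the higher barrier; in SMD acetonitrile raises this step's barrier.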